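Which bonds have to change in `O=[C:1]1[CH:3]=[C:4](Oc2ccccc2)[C@H:2]1F>>O=[C:1]=[CH:3]/[C:4](Oc1ccccc1)=[CH:2]\F`? C1-C2 breaks, and no bond forms between atoms that were apart. C1-C3 rises to a double bond, C4-C2 rises to a double bond, and C3-C4 drops to a single bond. In the reactant the four carbons C1, C3, C4 and C2 make up a ring; the carbonyl oxygen sits on C1, the phenoxy group on C4 and the fluorine on C2, and each of these substituents keeps its carbon on the right-hand side of the arrow. As drawn, from left to right, this step is an electrocyclic ring opening of a cyclobutenone to a vinylketene.

Three things are open, and a careful reader will take none of them on trust. How high is the saddle point? Where does the product lie against the reactant? How much do both answers depend on the level of theory? Before any number, it has to be clear where the structures come from. The saddle point and the minima on both sides were optimised at B3LYP-D3(BJ)/def2-SVP, and every other level here is a single point on those geometries.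

Now the height, which needs a convention first. Energies are given in electronic energy at B3LYP-D3(BJ)/def2-SVP in the gas phase, unless something else is named, and a barrier is counted from the reactant at its lowest located minimum. The calculation places in front of this ring opening a 31.9 kcal/mol barrier in electronic energy above the reactant at its lowest located minimum at B3LYP-D3(BJ)/def2-SVP in the gas phase. And the balance between the two sides? For that the answer is a -0.1 kcal/mol reaction energy in electronic energy between the separate, relaxed molecules of the two sides at B3LYP-D3(BJ)/def2-SVP in the gas phase.

Do these two numbers survive a change of level? One set of single points keeps the basis set unchanged, and it yields a 32.6 kcal/mol barrier in electronic energy above the reactant at its lowest located minimum at B3LYP/def2-SVP//B3LYP-D3(BJ)/def2-SVP in the gas phase. Set against B3LYP-D3(BJ)/def2-SVP, B3LYP/def2-SVP//B3LYP-D3(BJ)/def2-SVP moves the barrier, counted from the reactant at its lowest located minimum, by 0.7 kcal/mol, which counts as about the same, both in electronic energy in the gas phase. For the two sides, this level's counterpart is a 1.1 kcal/mol reaction energy in electronic energy between the separate, relaxed molecules of the two sides at B3LYP/def2-SVP//B3LYP-D3(BJ)/def2-SVP in the gas phase.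

What remains to be asked of the basis set? With the geometries left as they were, the saddle point now comes out with a 29.7 kcal/mol barrier in electronic energy above the reactant at its lowest located minimum at B3LYP-D3(BJ)/def2-TZVP//B3LYP-D3(BJ)/def2-SVP in the gas phase. Between reactant and product stands a -1.5 kcal/mol reaction energy in electronic energy between the separate, relaxed molecules of the two sides at B3LYP-D3(BJ)/def2-TZVP//B3LYP-D3(BJ)/def2-SVP in the gas phase. Set against B3LYP-D3(BJ)/def2-SVP, B3LYP-D3(BJ)/def2-TZVP//B3LYP-D3(BJ)/def2-SVP lowers the barrier, counted from the reactant at its lowest located minimum, by 2.2 kcal/mol, both in electronic energy in the gas phase. Outside that comparison, ωB97M-V/def2-TZVP, which benchmarks usually find more accurate, gives this step a barrier of 34.1 kcal/mol and a reaction energy of +2.4 kcal/mol on the same geometries. Whether the step is uphill or downhill therefore depends on the level.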